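Which bonds change in the step `c1ccc(C[NH2+:5][BH3-:1])cc1.C[N:8]=[CH2:7]>>c1ccc(C[NH:5][BH2:1])cc1.C[NH:8][CH3:7]`, and how high is its barrier? In `[BH3-:1][NH2+:5]Cc1ccccc1`, boron B1 carries three hydrogens, H1 among them, and is bonded to nitrogen N5, which carries two hydrogens, H5 among them, and a benzyl group; as drawn, N5 has a positive formal charge and B1 a negative one. In `[CH2:7]=[N:8]C`, nitrogen N8 bears a methyl group and is double-bonded to C7, a methylene end with two hydrogens. The step drawn here, read from left to right, is a transfer of two hydrogens from an amine borane to an imine. H1 is bonded to B1 on the left of the arrow and to C7 on the right: the B1-H1 bond breaks and the H1-C7 bond forms. H5 is bonded to N5 on the left and to N8 on the right: the H5-N5 bond breaks and the H5-N8 bond forms. In the same step, the C7-N8 bond drops to a single bond. The products are `[BH2:1][NH:5]Cc1ccccc1`, neutral as drawn, with two hydrogens on B1 and one on N5, and `C[NH:8][CH3:7]`, where N8 now bears the former H5 and C7 has become a methyl group carrying the former H1. The two barriers told here count from the separated molecules; in this class two molecules meet at the saddle point; all at B3LYP-D3(BJ)/def2-SVP in the gas phase, the geometries and harmonic frequencies too. The energy that vibrations keep at absolute zero, the zero-point energy, differs between starting point and saddle point: that difference is added to the electronic barrier. -1.3 kcal/mol: that is the correction of this step, whose barrier is 5.3 kcal/mol in electronic energy and 4.0 kcal/mol with zero-point energy. Among 113 steps of this class the correction runs from -1.9 kcal/mol to -0.8 kcal/mol in four cases of five, with -1.4 kcal/mol as its median; the step told here lies inside that range. The rule to carry over: electronic barrier less 1.4 kcal/mol gives the barrier with zero-point energy, within 0.6 kcal/mol for at least four in five counted steps. Tried on this step: 5.3 kcal/mol with 1.4 kcal/mol taken off comes to 3.9 kcal/mol; the calculation gives 4.0 kcal/mol: 0.1 kcal/mol off, inside the margin. B3LYP-D3(BJ)/def2-SVP puts this step's electronic barrier too low: on the same geometries ωB97M-V/def2-TZVP gives 14.0 kcal/mol.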